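Reacting atoms and what sits on them, straight from the drawing: `COc1ccc([C:3]#[N+:8][CH2-:6])cc1.FC[C:9]#[CH:1]>>COc1ccc([C:3]2=[N:8][CH2:6][C:9](CF)=[CH:1]2)cc1`. In the left-hand molecule, C3 carries a benzene ring with a methoxy group para to it, and C3 is triply bonded to N8, which has the formal plus charge. N8 is joined to C6, a methylene end with the formal minus charge. In the alkyne, C1 is the terminal carbon with its one hydrogen, and C9 carries the fluoromethyl group, so the fluorine stands one carbon away from C9.

As drawn, from left to right, this step is a 1,3-dipolar cycloaddition of a nitrile ylide to an alkyne.

Now the right-hand side. C3-C1 forms and C6-C9 forms, so the hydrogen-bearing alkyne carbon ends up on the carbon with the methoxyphenyl ring, and the carbon with the fluoromethyl group ends up on the methylene carbon. The product `COc1ccc([C:3]2=[N:8][CH2:6][C:9](CF)=[CH:1]2)cc1` has a five-membered ring. Going round it: C3, N8, C6, C9, C1, and back to C3. The formal charges are gone from the drawing. C1-C9 is drawn triple in `[CH:1]#[C:9]CF` and double in the product, and C3-N8 likewise goes from triple to double. C6 keeps its two hydrogens, and C1 keeps its one. The methoxy group and the fluorine stay where they are in the drawing, on atoms that take part in neither new bond. Two new bonds to follow along the path, then, from the left-hand side to the right.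

Numbers now, so the conventions go down here for later me. Energies are given in electronic energy at B3LYP-D3(BJ)/def2-SVP in the gas phase, unless something else is named, and a barrier is counted from the complex of the two partners. Bond orders are Wiberg bond orders in the IAO basis. The path runs in one stage.

Where does the transition state lie? The transition state comes at 28% of the stretch of the path in which the bonds change. The two forming bonds have made 17% of their change in bond order at the transition state, on average: by that measure (under 40% early, over 60% late) it is early; where it lies on the way, in per cent of the stretch, is another measure. Watch C3 and C1 on one side of the ring being built, and C6 and C9 on the other. 28% into the stretch of the path in which the bonds change, the electronic energy at B3LYP-D3(BJ)/def2-SVP in the gas phase stands at 5.9 kcal/mol above the complex of the two partners; C3-C1 is 2.41 Å long (bond order 0.22), C6-C9 is 2.62 Å long (0.17).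

How high is the barrier? The climb comes to a barrier of 5.9 kcal/mol in electronic energy above the complex of the two partners at B3LYP-D3(BJ)/def2-SVP in the gas phase. Beside it stands a barrier of 7.9 kcal/mol in electronic energy above the complex of the two partners at ωB97M-V/def2-TZVP//B3LYP-D3(BJ)/def2-SVP in the gas phase.

Do C3-C1 and C6-C9 change together or one after the other? Along the path C3-C1 and C6-C9 change together. C3-C1 reaches half of its change at 53% of the stretch of the path in which the bonds change, and C6-C9 reaches half of its change at 55% of that stretch.

Back to the distances C3-C1 and C6-C9. 77% into the stretch of the path in which the bonds change, the electronic energy at B3LYP-D3(BJ)/def2-SVP in the gas phase stands at 33.3 kcal/mol below the complex of the two partners; C3-C1 is 1.89 Å long (bond order 0.84), C6-C9 is 1.88 Å long (0.81). The point at 77% of that stretch is not the path's end: its energy stands 58.6 kcal/mol above the minimum at the product end of the path. The step has a reaction energy of -91.9 kcal/mol in electronic energy between the minima at the two ends of the path at B3LYP-D3(BJ)/def2-SVP in the gas phase.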